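Read the reactant `[H]/N=[C:9]([C:3](=C)C)\[C:8](C)=[N:7]\O` as drawn. C9 is an imine carbon: it has a double bond to a nitrogen that bears one hydrogen, a single bond to C3 and a single bond to C8. C3 is the inner carbon of an isopropenyl group, with a methylene end and a methyl group on it. C8 carries a methyl group and a double bond to N7, and N7 bears a hydroxyl group. The chain is open and both C9 and C8 have three neighbours each.

Now the product `[H]/N=[C:9]1\[N:7](O)[C@@:8]1(C)[C:3](=C)C`. C9, N7 and C8 make a ring of three atoms. C9 keeps its double bond to the outside nitrogen, N7 keeps its hydroxyl group, and C8 has four neighbours: N7, C9, its methyl group and C3. Setting the two drawings side by side gives the list of changes. C9-N7 forms. C8-C3 forms. C9-C3 breaks. C8-N7 drops to a single bond. The isopropenyl group has changed its place from one carbon to the neighbouring one, and the four reacting atoms C3, C9, N7 and C8 make up a ring of four at the saddle point.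

What would one expect from the drawings alone? The forecaster reasoned that N7 has a lone pair and sits close to C9, so that closing the ring should need mostly a bend. It thought that the electrons of the oxime double bond could slide onto C8, and that C8 would then draw C3 over in a bridged fashion. The forecaster argued that an alkene carbon should support such bridging. The new bond from nitrogen was therefore expected to be a stretched single bond at the saddle point, with the old bond to C3 expected to be only partly broken. On the energy, the forecaster reasoned that the step should take conjugation apart and build a small ring, so the barrier should be high.

The geometry of the saddle point comes next, and the calculation gives C8-C3 at 1.80 Å and C9-N7 at 2.37 Å and C9-C3 at 2.01 Å at the transition state. On the breaking bond: the forecast of 2.00 Å for C9-C3 is 0.01 Å shorter than the calculated value and counts as a hit. On the closing bond: the forecast of 1.75 Å for C9-N7 is 0.62 Å shorter than the calculated value.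

How far has each bond come? To be clear on terms, charges are IAO charges and bond orders are Wiberg bond orders in the IAO basis, at B3LYP-D3(BJ)/def2-SVP on the data set's geometries. For the migrating group the calculation gives a C8-C3 bond order of 0.53 at the transition state and a C9-C3 bond order of 0.38. For the ring closure it gives a C9-N7 bond order of 0.22, and for the old oxime double bond a C8-N7 bond order of 1.32. In shares of the whole change, C9-C3 has made 63% of its change in bond order, and C9-N7 has made 20% of its change in bond order. On these two bonds at C9: the blind forecast that C9-N7 would be further along than C9-C3 at the transition state does not hold: at the transition state, C9-C3 is further along than C9-N7. The new carbon-carbon bond tells its own part: C8-C3 has made 54% of its change in bond order at the transition state. Averaged over the set, the three forming and breaking bonds have made 46% of their change in bond order on average, and the saddle point is central.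

Where does the charge sit in this arrangement? The calculation puts -0.32 e on N7 at the transition state, with 0.18 e on C9 and 0.16 e on C8.

That leaves the energies. For these, what follows is electronic energy at B3LYP-D3/TZVP in the gas phase wherever nothing else is named, with each barrier counted from the reactant as the data set optimised it on its own. The RGD1 data set reports no path followed from this saddle point at a DFT level; it assigned the saddle point to this reaction with a trained classifier; the energies, at B3LYP-D3/TZVP, are the set's own, and the bond orders and charges are ours, at B3LYP-D3(BJ)/def2-SVP on the set's geometries. How high is the climb? The calculation gives a barrier in electronic energy at B3LYP-D3/TZVP in the gas phase (above the reactant as the data set optimised it on its own) that comes to 94.7 kcal/mol. On that height: the blind forecast of 45.0 kcal/mol for the barrier in electronic energy at B3LYP-D3/TZVP in the gas phase (above the reactant as the data set optimised it on its own) lies 49.7 kcal/mol under the calculated value. How do the open chain and the three-membered ring compare? The calculation gives a reaction energy of 34.7 kcal/mol in electronic energy at B3LYP-D3/TZVP in the gas phase (between the molecules of the two sides, each as the data set optimised it on its own). For the way back, ring to chain, it gives a reverse barrier in electronic energy at B3LYP-D3/TZVP in the gas phase (above the product as the data set optimised it on its own) that comes to 60.0 kcal/mol.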